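Look at the two molecules as drawn before you think about anything else. In the sulfide `C[S:6]Cc1cc(F)cc(F)c1`, S6 carries a methyl group and a benzyl group, and the ring of that benzyl group bears two fluorine atoms. In the alkyl halide `[CH3:5][Br:2]`, C5 carries three hydrogen atoms, and its fourth bond goes to Br2. Here is the step with its labels: `C[S:6]Cc1cc(F)cc(F)c1.[CH3:5][Br:2]>>C[S@@+:6](Cc1cc(F)cc(F)c1)[CH3:5].[Br-:2]`. The step drawn here, read from left to right, is a bimolecular alkylation of a sulfide by an alkyl halide to a sulfonium salt. So S6-C5 forms and C5-Br2 breaks. Now count the charges: both partners on the left are neutral, and the right side holds a positively charged sulfur atom and a bromide ion.

What should you forecast from these structures alone? Try it for yourself, and then compare your answer with this line of thought. The forecaster reasoned that the sulfur lone pair would push into C5 from the back side. It reasoned that C5-Br2 would stretch in the same motion, in a single stage. The forecaster thought that the fluorine atoms on the ring would make S6 slightly less nucleophilic. It judged that sulfur would still be well matched to the methyl carbon, and that bromide would be a good leaving group. The forecaster expected the mild deactivation to push the barrier up somewhat. It expected S6-C5 to change before C5-Br2 along the path. The forecaster pictured a central transition state.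

Now turn to the calculation. Barriers are counted from the complex of the two partners; unless something else is named they are given in electronic energy, in a conductor-like polarizable continuum model of acetonitrile, at B3LYP-D3(BJ)/ma-def2-SVP (with p functions on hydrogen); the geometries were optimised in that medium too. Charges are IAO charges and bond orders are Wiberg bond orders in the IAO basis.

Keep your eye on S6, C5 and Br2. 26% into the stretch of the path in which the bonds change, the electronic energy at B3LYP-D3(BJ)/ma-def2-SVP (with p functions on hydrogen) in a conductor-like polarizable continuum model of acetonitrile stands at 10.0 kcal/mol above the complex of the two partners; S6-C5 is 2.64 Å long (bond order 0.19), C5-Br2 is 2.25 Å long (0.75).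

Where does the transition state lie? The transition state lies at 47% of the stretch of the path in which the bonds change. For its character, the blind forecast that the transition state would be central holds: judged by how far the bond changes have come at the transition state, 46% on average (under 40% early, over 60% late), the transition state is central; the per cent of the stretch says where it lies on the way, which is another measure.

How high does that transition state stand? The calculation arrives at an 18.9 kcal/mol barrier in electronic energy above the complex of the two partners at ωB97M-V/def2-TZVP//B3LYP-D3(BJ)/ma-def2-SVP (with p functions on hydrogen) in a conductor-like polarizable continuum model of acetonitrile. Beside it stands a 13.3 kcal/mol barrier in electronic energy above the complex of the two partners at B3LYP-D3(BJ)/ma-def2-SVP (with p functions on hydrogen) in a conductor-like polarizable continuum model of acetonitrile. The blind forecast of 23.0 kcal/mol for the barrier in electronic energy above the complex of the two partners at B3LYP-D3(BJ)/ma-def2-SVP (with p functions on hydrogen) in a conductor-like polarizable continuum model of acetonitrile came out 9.7 kcal/mol too high.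

Turning to the sequence of the two bonds, the blind forecast that S6-C5 would change before C5-Br2 along the path is one that the numbers lean against: the bond orders put C5-Br2 slightly ahead, though not by enough on every measure for a firm call.

Now come back to S6, C5 and Br2 once more. 73% into the stretch of the path in which the bonds change, the electronic energy at B3LYP-D3(BJ)/ma-def2-SVP (with p functions on hydrogen) in a conductor-like polarizable continuum model of acetonitrile stands at 7.4 kcal/mol above the complex of the two partners; S6-C5 is 2.15 Å long (bond order 0.73), C5-Br2 is 2.71 Å long (0.19). At 73% of that stretch the path is not yet at its end: the energy there lies 15.8 kcal/mol above the minimum at the product end of the path. The calculation finds a -8.4 kcal/mol reaction energy in electronic energy between the minima at the two ends of the path at B3LYP-D3(BJ)/ma-def2-SVP (with p functions on hydrogen) in a conductor-like polarizable continuum model of acetonitrile. The blind forecast that the path would run in one stage holds: the path has a single stage.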